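`CC(=O)C(C)(C)[c:3]1[n:5][s:4][c:6](=O)[o:1]1`

Watch four bonds, C3-O1, S4-C6, C3-N5 and C6-O1, as you read this reaction: `CC(=O)C(C)(C)[c:3]1[n:5][s:4][c:6](=O)[o:1]1>>CC(=O)C(C)(C)[C:3]#[N+:5][S-:4].O=[C:6]=[O:1]`. The step drawn here, read from left to right, is a loss of carbon dioxide from a 1,3,4-oxathiazol-2-one to a nitrile sulfide.

What do you have on the left? One molecule, built around a five-membered ring. Walk round that ring and you meet O1, C3, N5, S4 and C6, and then O1 again. The ring therefore holds two carbons, one oxygen, one nitrogen and one sulfur. Written with localised bonds, it has a double bond between C3 and N5 and single bonds everywhere else around the ring.

What sits on C6? A carbonyl oxygen outside the ring, and nothing else. What sits on C3? A quaternary carbon that carries two methyl groups and an acetyl group. None of the bonds in that side chain changes between the two sides as drawn. O1, N5 and S4 bear nothing beyond their neighbours in the ring.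

Now the changes. What has to go? C3-O1 breaks, and S4-C6 breaks. These two breaks cut the ring into two parts: C6 and O1 with the carbonyl oxygen on one side, and C3, N5 and S4 with the side chain on the other. The nitrogen-sulfur bond is drawn single on both sides of the arrow.

What is new on the right? C6-O1 rises to a double bond, and C6 now bears two doubly bonded oxygens: this is the carbon dioxide. C3-N5 is drawn as a triple bond, N5 carries a formal positive charge, and S4, now a terminal atom, carries a formal negative charge. The right side holds two molecules, and neither has a ring at the reacting atoms.

Both barriers count from the reactant at its lowest located minimum, at B3LYP-D3(BJ)/def2-SVP, with geometries and harmonic frequencies of that level, as an ideal gas at 298.15 K and 1 atm; in this class one molecule passes through the saddle point. Added here are the changes in zero-point energy and thermal enthalpy and the entropy term, which is minus the temperature times the change in entropy. A correction of -2.8 kcal/mol leads from 32.1 kcal/mol in electronic energy to 29.3 kcal/mol in free energy. The entropy term alone comes to -1.2 kcal/mol: a single molecule keeps its translation and nearly all its rotation on the way to the saddle point. Four in five of 197 counted reactions of the class show a correction from -4.0 kcal/mol to -2.9 kcal/mol, median -3.4 kcal/mol; here it lies over that range. Among these reactions a correction of -3.4 kcal/mol brought the electronic barrier to the one in free energy, within a margin of 0.6 kcal/mol, in at least four cases in five. Here: 32.1 kcal/mol less 3.4 kcal/mol leaves 28.7 kcal/mol, against 29.3 kcal/mol computed: 0.6 kcal/mol apart, inside the margin; the margin is the longer of that range's two sides from the median, so a reaction beyond the end nearer the median can still lie inside it.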